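Notes to self on the ring opening of `C[CH:1]1[NH:8][C:7](=O)[NH:6]1`. Start with what is drawn. The ring has four atoms: C1, N8, C7 and N6. C1 carries a methyl group and one hydrogen. C7 is the carbonyl carbon and sits between the two ring nitrogens, and each of those nitrogens carries one hydrogen. With labels the whole step is `C[CH:1]1[NH:8][C:7](=O)[NH:6]1>>[H]/[N:8]=[CH:1]/C.O=[C:7]=[NH:6]`.

Two ring bonds are lost. C1-N6 breaks, and N8-C7 breaks. What remains of the ring is two pairs of atoms. C1-N8 rises to a double bond in the imine `[H]/N=C/C`. N6-C7 also rises to a double bond, and N6 and C7 leave with the oxygen as `N=C=O`. The reacting atoms at the transition state make a ring of four.

Now the reasoning from the structures alone, before any number. The forecaster reasoned that an even splitting of such a ring would be electronically unfavourable, so it expected the two bonds to break very unequally. The forecaster argued that stretching C1-N6 would let the lone pair on N8 feed into C1, and that the methyl group would steady the positive character growing there. It reasoned that N6 would hold its negative charge next to the carbonyl group. Breaking N8-C7 at the start would, in the forecaster's view, put charge on a worse position and get no help from the methyl group. The forecaster concluded that C1-N6 would go before N8-C7, with a single transition state but a path in two recognizable stages. The forecaster thought the fragmentation would cost energy overall, so it expected a late transition state. For the barrier it weighed relief of the small ring against the expected cost of a heterolytic break with no medium to help.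

Conventions before walking the path: bond orders are Wiberg bond orders in the IAO basis. Also, what follows is electronic energy at B3LYP-D3(BJ)/def2-SVP in the gas phase wherever nothing else is named, with each barrier counted from the minimum at the reactant end of the path.

On the way up, look at the two breaking bonds side by side: 24% into the stretch of the path in which the bonds change, the electronic energy at B3LYP-D3(BJ)/def2-SVP in the gas phase stands at 35.6 kcal/mol above the minimum at the reactant end of the path; C1-N6 is 1.98 Å long (bond order 0.62), N8-C7 is 1.50 Å long (0.87).

Where is the top? The calculation gives the transition state lies at 40% of the stretch of the path in which the bonds change, and C1-N6 is further along than N8-C7 at the transition state. On the position: the blind forecast that the transition state would be late does not hold: judged by how far the bond changes have come, the transition state is central.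

How high is it? The calculation gives a 42.6 kcal/mol barrier in electronic energy above the minimum at the reactant end of the path at B3LYP-D3(BJ)/def2-SVP in the gas phase. A single-point check on the same geometry gives a 44.7 kcal/mol barrier in electronic energy above the minimum at the reactant end of the path at ωB97M-V/def2-TZVP//B3LYP-D3(BJ)/def2-SVP in the gas phase. On the height: the blind forecast of 38.0 kcal/mol for the barrier in electronic energy above the minimum at the reactant end of the path at B3LYP-D3(BJ)/def2-SVP in the gas phase came out 4.6 kcal/mol too low.

Past the top, the thing to check is what still holds the two fragments to each other: 74% into the stretch of the path in which the bonds change, the electronic energy at B3LYP-D3(BJ)/def2-SVP in the gas phase stands at 29.5 kcal/mol above the minimum at the reactant end of the path; C1-N6 is 2.72 Å long (bond order 0.01), N8-C7 is 1.89 Å long (0.37).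

Do the bonds go one by one? The calculation gives that C1-N6 is half changed at 31% of the stretch of the path in which the bonds change, while N8-C7 is half changed at 58% of that stretch. On the sequence: the blind forecast that C1-N6 would change before N8-C7 along the path holds: along the path C1-N6 changes before N8-C7. On the shape of the path: the forecast that the path would run in two stages does not hold: the path runs in one stage.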